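`FC(F)(F)[C@@H:8]1[CH:7]=[CH:5][C@H:4]1c1ccccc1`

Each of the two saturated ring carbons carries one substituent and one hydrogen: C4 bears the phenyl group and C8 bears the trifluoromethyl group. C4 and C8 are bonded to each other and close a four-membered ring with C5 and C7, which are joined by the ring's double bond. C7 is attached to C8, and C5 is attached to C4. The reaction as drawn is `FC(F)(F)[C@@H:8]1[CH:7]=[CH:5][C@H:4]1c1ccccc1>>FC(F)(F)/[CH:8]=[CH:7]/[CH:5]=[CH:4]/c1ccccc1`. The step drawn here, read from left to right, is an electrocyclic ring opening of a cyclobutene. Reading the drawing from left to right, C8-C4 breaks, so the ring is lost. C7-C5 drops to a single bond, while C8-C7 rises to a double bond and C5-C4 rises to a double bond. The open chain runs through C8, C7, C5 and C4, with the trifluoromethyl group and the phenyl group at its two ends. The bond orders are of Wiberg's kind, in the IAO basis.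

From the structures one would expect the phenyl group to help the opening. The forecaster reasoned that C4 should acquire a developing p orbital and that this orbital should delocalise into the phenyl ring. The forecaster expected this to trim the barrier somewhat. It judged that the trifluoromethyl group would have no pi system to engage and would leave the barrier nearly unchanged. The forecaster reasoned that the carbons would flatten and the diene would planarise only beyond the transition state. It expected the breaking bond to be only moderately stretched at the transition state and the new pi bonds to be only partly formed, a roughly central position on the path. The forecaster pictured bond breaking, rotation and pi reorganisation as one continuous motion. It expected a single barrier with no plateau and no intermediate.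

From here on, energies are given in electronic energy at B3LYP-D3(BJ)/def2-SVP in the gas phase and a barrier is counted from the minimum at the reactant end of the path, unless something else is named. Attention goes to C8-C4: once 3% of the stretch of the path in which the bonds change lies behind, the electronic energy at B3LYP-D3(BJ)/def2-SVP in the gas phase has come to 16.3 kcal/mol above the minimum at the reactant end of the path; C8-C4 measures 1.77 Å (bond order 0.89). Where does the transition state lie? The transition state lies at 42% of the stretch of the path in which the bonds change. Regarding C8-C4 at the saddle point, the blind forecast that the transition state would be central holds: at the transition state the breaking bond stands at 47% of its change in bond order; under 40% counts as early and over 60% as late, so it is central; the per cent of the stretch measures something else, the place on the way.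

How high is that saddle point? The climb comes out as a 32.5 kcal/mol barrier at ωB97M-V/def2-TZVP//B3LYP-D3(BJ)/def2-SVP in the gas phase, in electronic energy, above the minimum at the reactant end of the path. Beside it stands a 28.0 kcal/mol barrier at B3LYP-D3(BJ)/def2-SVP in the gas phase, in electronic energy, above the minimum at the reactant end of the path. The blind forecast of 31.0 kcal/mol for the barrier in electronic energy above the minimum at the reactant end of the path at B3LYP-D3(BJ)/def2-SVP in the gas phase was 3.0 kcal/mol too high. As to the shape of the path, the blind forecast that the path would run in one stage holds: the path runs in one stage.

Back at C8-C4, once 50% of the stretch of the path in which the bonds change lies behind, the electronic energy at B3LYP-D3(BJ)/def2-SVP in the gas phase has come to 27.1 kcal/mol above the minimum at the reactant end of the path; C8-C4 measures 2.24 Å (bond order 0.41). At 50% of that stretch the path is not yet at its end: the energy there lies 38.8 kcal/mol above the minimum at the product end of the path. The calculation gives a reaction energy of -11.7 kcal/mol at B3LYP-D3(BJ)/def2-SVP in the gas phase, in electronic energy, between the minima at the two ends of the path.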